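`CC(=O)[N-:7]/[N+:8](C)=[N:6]/C.C[C:3](CC#N)=[CH2:4]`

An acetyl group stands on N7 of the three-nitrogen chain in `CC(=O)[N-:7]/[N+:8](C)=[N:6]/C`, and methyl groups stand on N8 and N6. The chain is drawn with formal charges, minus on N7 and plus on N8, and with a double bond between N8 and N6. The other reactant, `C[C:3](CC#N)=[CH2:4]`, is an alkene with two unlike ends: C3 bears a methyl group and a cyanomethyl group, and C4 is a methylene end. The cyano group is separated from C3 by one carbon, and the acetyl group is joined directly to N7.

The reaction as drawn is `CC(=O)[N-:7]/[N+:8](C)=[N:6]/C.C[C:3](CC#N)=[CH2:4]>>CC(=O)[N:7]1[N:8](C)[N:6](C)[C@@:3](C)(CC#N)[CH2:4]1`. Reading the two sides against each other, the two ends of the chain each acquire a bond to an alkene carbon: N6, which carries a methyl group, is joined to the substituted C3, and N7, which carries the acetyl group, is joined to the methylene end C4. N6-C3 and N7-C4 are thus the two new bonds. N6-N8 drops to a single bond, and C3-C4 drops to a single bond. With that, the product carries no formal charge: each of the nitrogens has three single bonds, with N7 still holding its acetyl group. The drawn product is a saturated five-membered ring in which three nitrogens stand in a row, N7, N8 and N6, and C3 and C4 complete the circuit. C3 now bears four different groups, namely the methyl group, the cyanomethyl group, N6 and C4, and it is drawn with one configuration. The acetyl and cyano groups appear unchanged on the product side. The transition state of this step has the endo shape.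

Each number in a solvent rests on single points at the gas-phase geometries, in electronic energy at B3LYP-D3(BJ)/def2-SVP, and is set against the gas phase; the barrier is counted from the complex of the two partners; up to 0.5 kcal/mol counts as about the same. For this step the calculation finds a barrier of 15.2 kcal/mol in the gas phase. In acetonitrile the conductor-like model raises the barrier by 0.8 kcal/mol and SMD raises it by 0.9 kcal/mol. In toluene the conductor-like model raises the barrier by 0.5 kcal/mol and SMD raises it by 0.4 kcal/mol: both count as about the same as in the gas phase. Acetonitrile and toluene leave the barrier about where the other does, 0.3 kcal/mol apart, both in the conductor-like model. By charge is meant the IAO charge. The labelled atoms are, as drawn, the nitrogens N6, N8 and N7 of the chain and the alkene carbons C3 and C4; N6-C3 and N7-C4 are the new bonds at them, and N6-N8 and C3-C4 each drop to a single bond. At the transition state the labelled atoms bear 0.36 e less charge, signs aside, than at the reactant end of the path. In every 100 steps computed alike whose labelled atoms bear over 0.10 e less charge, signs aside, at the transition state, acetonitrile in the conductor-like model lowers the barrier in 31, raises it in 34 and leaves it about the same in 35: this step belongs to the 34 with the higher barrier; in SMD acetonitrile raises this step's barrier.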